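Read the labels in `CC(=O)[N-:5][N+:1](C)=[CH2:7].N#CC[C:9]#[CH:8]>>CC(=O)[N:5]1[N:1](C)[CH2:7][C:9](CC#N)=[CH:8]1` and the job is plain: two bonds have to be made, C7-C9 and N5-C8. Nothing is cut outright. C7-N1 drops to a single bond, and C9-C8 is drawn as a triple bond on the left and a double bond on the right. On one side sits `[CH2:7]=[N+:1](C)[N-:5]C(C)=O`, with an acetyl group on the negatively charged N5 and a methyl group on the positively charged N1, whose double bond runs to the methylene end C7. On the other side sits `[CH:8]#[C:9]CC#N`, where C8 carries the alkyne hydrogen and C9 carries the short chain ending in the cyano group. Joining N5 to C8 and C7 to C9 makes one molecule out of two. The product `CC(=O)N1C=C(CC#N)CN1C` has a five-membered ring.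

As drawn, from left to right, this step is a 1,3-dipolar cycloaddition of an azomethine imine to an alkyne.

A synthetic chemist wants one number from this: how high is the barrier? Behind that stand two further questions. From which starting point is it counted, and how far does it move at another level of theory?

A word on the energies: what follows is electronic energy at ωB97M-V/def2-TZVP on geometries from B3LYP-D3(BJ)/def2-SVP in the gas phase, with each barrier counted from the separated molecules, wherever nothing else is named. The step faces an 11.3 kcal/mol barrier at ωB97M-V/def2-TZVP//B3LYP-D3(BJ)/def2-SVP in the gas phase, in electronic energy, above the separated molecules.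

The reactant end of the path is a minimum of its own, and a count can start there too. The same saddle point also carries a 14.6 kcal/mol barrier at ωB97M-V/def2-TZVP//B3LYP-D3(BJ)/def2-SVP in the gas phase, in electronic energy, above the complex of the two partners. How far apart do the two zeros lie? Counted from the complex of the two partners the barrier in electronic energy at B3LYP-D3(BJ)/def2-SVP in the gas phase is 4.7 kcal/mol higher than counted from the separated molecules. One caution: in a basis of this size each partner borrows the other's basis functions once the two are close, which lowers the complex and the transition state by a few kcal/mol against the separated molecules (basis-set superposition).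

Now leave the structures alone and change only the method. Keeping the structures of the saddle point and of the minima on both sides as B3LYP-D3(BJ)/def2-SVP gave them, the barrier in electronic energy above the separated molecules in the gas phase is 6.1 kcal/mol at B3LYP-D3(BJ)/def2-SVP, 5.8 kcal/mol at B3LYP-D3(BJ)/6-31G(d), 10.1 kcal/mol at M06-2X/6-311+G(d,p) and 11.3 kcal/mol at ωB97M-V/def2-TZVP. Does the next level along move the count? Going from B3LYP-D3(BJ)/def2-SVP to B3LYP-D3(BJ)/6-31G(d)//B3LYP-D3(BJ)/def2-SVP, in electronic energy in the gas phase, moves the barrier, counted from the separated molecules, by 0.3 kcal/mol: the two values count as about the same. And the level after that? Going from B3LYP-D3(BJ)/def2-SVP to M06-2X/6-311+G(d,p)//B3LYP-D3(BJ)/def2-SVP, in electronic energy in the gas phase, raises the barrier, counted from the separated molecules, by 4.0 kcal/mol.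

Last comes where the step leads, from the minimum at one end of the path to the ring at the other. The path has a -60.1 kcal/mol reaction energy at B3LYP-D3(BJ)/def2-SVP in the gas phase, in electronic energy, between the minima at the two ends of the path. The step has a -59.7 kcal/mol reaction energy at ωB97M-V/def2-TZVP//B3LYP-D3(BJ)/def2-SVP in the gas phase, in electronic energy, between the minima at the two ends of the path.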